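`O=[C:4]1[CH2:6][C@@H:3](c2ccoc2)[O:9]1`

Two bonds have to break in this reaction, C6-C4 and C3-O9, while C6-C3 rises to a double bond and O9-C4 rises to a double bond. The whole change is `O=[C:4]1[CH2:6][C@@H:3](c2ccoc2)[O:9]1>>O=[C:4]=[O:9].c1cc([CH:3]=[CH2:6])co1`. The reactant, `O=[C:4]1[CH2:6][C@@H:3](c2ccoc2)[O:9]1`, is a lactone with a four-membered ring that carries a furan ring as its one substituent. Read around that lactone ring, the atoms are C4, the carbonyl carbon; C6, a methylene carbon; C3, the carbon that bears the furan ring and one hydrogen; and O9, the ring oxygen, which closes back onto C4. The bonds C6-C4 and C3-O9 share no atom, and the other two ring bonds, C6-C3 and O9-C4, stay in place, so cutting the first pair splits the ring into two halves: C4 stays joined to O9, and C3 stays joined to C6. The half with C4 and O9 keeps the carbonyl oxygen on C4 and leaves as carbon dioxide, `O=C=O`. The half with C3 and C6 keeps its three hydrogens and remains on the furan ring as the vinyl group of `[CH2:6]=[CH:3]c1ccoc1`. The furan ring is the same on both sides of the arrow, and the stereocentre at C3 is gone in the products.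

Several questions are open. Where along the path does the transition state lie? How high is the barrier that the ring has to pass? In how many stages does the path run? Do C6-C4 and C3-O9 change together, or one after the other?

Answering these takes energies and bond orders. For the energies, the level is B3LYP-D3(BJ)/def2-SVP in the gas phase and the energies are given in electronic energy, unless something else is named; a barrier is counted from the minimum at the reactant end of the path. For the bonds, the charges are IAO charges and the bond orders are of Wiberg's kind, in the IAO basis.

Along the path, the place to look is the ring, at its links C6-C4 and C3-O9: 2% into the stretch of the path in which the bonds change, the electronic energy at B3LYP-D3(BJ)/def2-SVP in the gas phase stands at 6.9 kcal/mol above the minimum at the reactant end of the path; C6-C4 is 1.52 Å long (bond order 0.94), C3-O9 is 1.65 Å long (0.79). The next place to look is the saddle point, at the same two links: 55% into that stretch the energy stands at 30.0 kcal/mol; C6-C4 is 1.71 Å long (bond order 0.65), C3-O9 is 2.25 Å long (0.16). On the location of this saddle point, the transition state lies at 55% of the stretch of the path in which the bonds change, and judged by how far the bond changes have come, the transition state is central. The climb to it comes out as a 30.0 kcal/mol barrier in electronic energy above the minimum at the reactant end of the path at B3LYP-D3(BJ)/def2-SVP in the gas phase; beside it stands a 36.7 kcal/mol barrier in electronic energy above the minimum at the reactant end of the path at ωB97M-V/def2-TZVP//B3LYP-D3(BJ)/def2-SVP in the gas phase.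

The two ring links can now be compared at the saddle point itself: at the transition state, C3-O9 is further along than C6-C4. Each link can also be followed on its own: C3-O9 reaches half of its change at 37% of the stretch of the path in which the bonds change, and C6-C4 reaches half of its change at 64% of that stretch. The profile between the two ends has its number of stages still to settle: the path runs in one stage. On the sequence of the two ring links, along the path C3-O9 changes before C6-C4.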